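`COC(=O)C[C:9]#[N+:1][S-:8].c1ccc([C:3]#[CH:5])nc1>>COC(=O)C[c:9]1[n:1][s:8][c:3](-c2ccccn2)[cH:5]1`

`COC(=O)C[C:9]#[N+:1][S-:8].FC(F)[C:3]#[CH:5]>>COC(=O)C[c:9]1[n:1][s:8][c:3](C(F)F)[cH:5]1`

Each of the two reactions drawn here, read from left to right, is a 1,3-dipolar cycloaddition of a nitrile sulfide to an alkyne.

The 2-pyridyl member and the difluoromethyl member share one partner, the nitrile sulfide `COC(=O)C[C:9]#[N+:1][S-:8]`. Its reacting part is the chain of C9, N1 and S8, with C9 triply bonded to N1, a positive formal charge on N1 and a negative formal charge on S8. A methylene group links C9 to a methyl ester. The other partner in each member is a terminal alkyne, with C3 triply bonded to C5 and a hydrogen on C5. In both members two bonds form, C9-C5 and S8-C3, and every atom of both partners stays in the product.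

The one group that is changed stands directly on C3, an atom that takes up a new bond. In the 2-pyridyl member, the alkyne `[CH:5]#[C:3]c1ccccn1` carries on C3 a pyridine ring, attached through the ring carbon next to the ring nitrogen. In the difluoromethyl member, the alkyne `[CH:5]#[C:3]C(F)F` carries on C3 a carbon bearing two fluorines and one hydrogen.

The products are the isothiazoles `COC(=O)C[c:9]1[cH:5][c:3](-c2ccccn2)[s:8][n:1]1` and `COC(=O)C[c:9]1[cH:5][c:3](C(F)F)[s:8][n:1]1`, each with a five-membered ring. The ring runs C9, N1, S8, C3, C5, so the changed group stands next to sulfur, and the methylene group with its ester stands on C9.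

No lower barrier is named where the two lie within 1.0 kcal/mol; the geometries come from B3LYP-D3(BJ)/def2-SVP for both levels; the two barriers have one kind of zero: the separated molecules; every barrier below is an electronic energy in the gas phase. At B3LYP-D3(BJ)/def2-SVP the calculation gives 3.2 kcal/mol for the 2-pyridyl member and 2.5 kcal/mol for the difluoromethyl member, a gap of 0.7 kcal/mol: too close to call. At ωB97M-V/def2-TZVP the barrier is 9.2 kcal/mol for the 2-pyridyl member and 7.3 kcal/mol for the difluoromethyl member; the difluoromethyl member's is the lower by 1.9 kcal/mol. The change from B3LYP-D3(BJ)/def2-SVP to ωB97M-V/def2-TZVP moves the 2-pyridyl member's barrier by +6.0 kcal/mol and the difluoromethyl member's by +4.8 kcal/mol; with its sign, as the difluoromethyl member's barrier less the 2-pyridyl member's, the gap reads -0.7 kcal/mol and then -1.9 kcal/mol: a move of 1.2 kcal/mol. Taking the counted pairs of the class together, 312 pairs of 247 reactions, a gap moves by 0.3 kcal/mol in the median where a barrier moves by 3.8 kcal/mol (sizes alone), and by 0.7 kcal/mol or less in eight pairs of ten; the order that is called at B3LYP-D3(BJ)/def2-SVP, in 99 pairs, stands at ωB97M-V/def2-TZVP in 84, is turned round in none and is too close to call in 15; this pair is among those counted. With a further pair of the class in view, the gap at ωB97M-V/def2-TZVP is estimated as the gap at B3LYP-D3(BJ)/def2-SVP, plus or minus 0.7 kcal/mol in eight cases of ten; against a gap's 0.3 kcal/mol, a barrier's own median move is 3.8 kcal/mol: twice as much or more; the 0.7 kcal/mol comes from the spread of the gaps' moves and holds nothing of the error of either level. This pair's own move of the gap, 1.2 kcal/mol, lies beyond the 0.7 kcal/mol of eight in ten; and an order that cannot be called at B3LYP-D3(BJ)/def2-SVP is called at ωB97M-V/def2-TZVP: the lower barrier is the difluoromethyl member's.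

How often such an estimate holds was counted on some computed cases of the class; for further cases it may hold less often.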